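On seeing `C/[C:8](=[CH:5]\N)[C:1](=[O:9])[O:2]N` set beside `C[C:8](=[C:1]=[O:9])[C@@H:5](N)[O:2]N`, the forecaster thought of a shift of the aminooxy group along a chain of three carbons. The drawn structures carry that much. O2 is bonded to the acyl carbon C1 in the reactant and to C5 in the product. C1-O2 breaks and C5-O2 forms. C8 stands between the two carbons, so the reacting atoms C1, C8, C5 and O2 close a ring of four. In the product C1 keeps O9 and C8 as its only neighbours, and C5 bears the amino group and O2 side by side.

What did the forecaster make of the cost? It reasoned that a four-membered passage of an oxygen across such a frame should be intrinsically costly, since the oxygen would have to bridge two carbons that lie apart. The forecaster argued that the amino group on C5 would steady the receiving carbon, and that the amino group on O2 would let the aminooxy unit leave C1 readily enough. The forecaster judged the ketene product to lie above the ester, so it expected a climb in energy along the step. For the geometry it expected both bonds to O2 to be stretched to almost equal lengths, with the forming one a shade the longer. The forecaster inferred from that near symmetry that the transition state should be called central.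

What has to be known before anything else? The geometry of the saddle point, bond by bond. For the new bond, the calculation gives a C5-O2 distance of 1.97 Å at the transition state, which can be set against a C5-O2 distance of 1.44 Å at the product end of the path. On this distance, the blind forecast of 2.02 Å for C5-O2 at the transition state is 0.05 Å longer than the calculated value and counts as a hit.

How long is the bond that is being given up? The calculation gives a C1-O2 distance of 1.37 Å at the reactant end of the path and a C1-O2 distance of 1.61 Å at the transition state. On this second distance, the forecast of 1.92 Å for C1-O2 is 0.31 Å longer than the calculated value.

Lengths alone do not tell how far a bond has changed, and a second measure is needed. A word on terms: by bond order is meant the Wiberg bond order in the IAO basis, by charge the IAO charge, at B3LYP-D3(BJ)/def2-SVP. By that measure the calculation finds C5-O2 with a bond order of 0.36 at the transition state and C1-O2 with a bond order of 0.61. Counted as a share of each bond's whole change, C5-O2 has covered 38% of the way to its product bond order, and C1-O2 has covered 41% of the way to its product bond order. The calculation also gives a synchronicity of 0.96 at the transition state. What of the carbon frame between the two ends? There the calculation shows C8-C5 with a bond order of 1.08 at the transition state, C1-C8 with a bond order of 1.39 and C1-O9 with a bond order of 1.79. Where, then, does the saddle point stand on the path? In the calculation, on average the two forming and breaking bonds stand at 40% of their change in bond order. On its position, the blind forecast that the transition state would be central does not hold: the transition state is early.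

The energies remain. How are they counted? The convention is this: unless something else is named, an energy here is an electronic energy at ωB97M-V/def2-TZVP on geometries from B3LYP-D3(BJ)/def2-SVP in the gas phase, and a barrier is counted from the minimum at the reactant end of the path. Where does the path end relative to its start? The calculation gives a reaction energy in electronic energy between the minima at the two ends of the path at ωB97M-V/def2-TZVP//B3LYP-D3(BJ)/def2-SVP in the gas phase that comes to 32.6 kcal/mol. How high is the saddle point, and how much hangs on the choice of functional? Two other functionals can be asked on the same geometries. One gives a barrier in electronic energy above the minimum at the reactant end of the path at B3LYP-D3(BJ)/def2-SVP in the gas phase that comes to 53.6 kcal/mol. Another gives a barrier in electronic energy above the minimum at the reactant end of the path at M06-2X/def2-TZVP//B3LYP-D3(BJ)/def2-SVP in the gas phase that comes to 58.2 kcal/mol. For the third functional, the calculation gives a barrier in electronic energy above the minimum at the reactant end of the path at ωB97M-V/def2-TZVP//B3LYP-D3(BJ)/def2-SVP in the gas phase that comes to 55.2 kcal/mol. On the barrier, the blind forecast of 37.0 kcal/mol for the barrier in electronic energy above the minimum at the reactant end of the path at ωB97M-V/def2-TZVP//B3LYP-D3(BJ)/def2-SVP in the gas phase lies 18.2 kcal/mol under the calculated value.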